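The isocyanide `[C-:5]#[N+:6]c1ccccn1` has a pyridine ring on N6, and C5 is its bare terminal carbon. The tetrazine `CS[c:3]1[n:4][n:9][c:7](SC)[n:10][n:11]1` is a six-membered ring of two carbons and four nitrogens. A methylthio group sits on C3 and another on C7, opposite each other across the ring. With labels, the step reads `c1ccc([N+:6]#[C-:5])nc1.CS[c:3]1[n:4][n:9][c:7](SC)[n:10][n:11]1>>CS[C@@:3]12[C:5](=[N:6]c3ccccn3)[C@@:7](SC)([N:9]=[N:4]1)[N:10]=[N:11]2`. As drawn, from left to right, this step is a [4+1] cycloaddition of an isocyanide to a 1,2,4,5-tetrazine. C5 ends up bonded to both ring carbons, so C5-C3 and C5-C7 are the two new bonds. N9-N4 rises to a double bond, and N11-N10 rises to a double bond too. C5-N6 is a triple bond on the left and is drawn double on the right.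

The forecaster thought the two methylthio groups would make the ring a poorer acceptor and raise the barrier. It reasoned that the pyridine ring would make C5 a weaker nucleophile. It argued that the ring would have only a weak stabilisation to lose and that both new bonds would be strong. It judged that the barrier would settle between these pulls. The forecaster reasoned that making two carbon-carbon bonds and turning a triple bond into a double bond would release energy. It expected the cage and the lost delocalization to eat part of that gain. It concluded that the step would be clearly downhill.

Now for the climb itself. The level is ωB97M-V/def2-TZVP//B3LYP-D3(BJ)/def2-SVP in the gas phase, the energies are given in electronic energy and a barrier is counted from the separated molecules, unless something else is named. The calculation gives a 19.7 kcal/mol barrier at ωB97M-V/def2-TZVP//B3LYP-D3(BJ)/def2-SVP in the gas phase, in electronic energy, above the separated molecules. The blind forecast of 22.0 kcal/mol for the barrier in electronic energy above the separated molecules at ωB97M-V/def2-TZVP//B3LYP-D3(BJ)/def2-SVP in the gas phase proved 2.3 kcal/mol too high.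

That count begins with the two molecules apart. A second starting point puts the same saddle point at a 26.7 kcal/mol barrier at ωB97M-V/def2-TZVP//B3LYP-D3(BJ)/def2-SVP in the gas phase, in electronic energy, above the complex of the two partners. At the geometry's own method the two starting points compare like this: counted from the complex of the two partners the barrier in electronic energy at B3LYP-D3(BJ)/def2-SVP in the gas phase is 10.1 kcal/mol higher than counted from the separated molecules. Keep basis-set superposition in mind: with a double-zeta basis, partners that sit close use each other's basis functions, so the complex and the saddle point both come out a few kcal/mol too low relative to the separated molecules.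

Next comes the method, with the structures left alone: with the saddle point and the minima on both sides kept as optimised at B3LYP-D3(BJ)/def2-SVP, the barrier in electronic energy above the separated molecules in the gas phase comes to 15.3 kcal/mol at B3LYP-D3(BJ)/def2-SVP, 13.6 kcal/mol at B3LYP-D3(BJ)/6-31G(d), 19.2 kcal/mol at B3LYP-D3(BJ)/def2-TZVP, 17.7 kcal/mol at M06-2X/6-311+G(d,p) and 19.7 kcal/mol at ωB97M-V/def2-TZVP. Take the shifts one at a time. Set against B3LYP-D3(BJ)/def2-SVP, B3LYP-D3(BJ)/6-31G(d)//B3LYP-D3(BJ)/def2-SVP lowers the barrier, counted from the separated molecules, by 1.7 kcal/mol; both barriers are in electronic energy in the gas phase. Next, set against B3LYP-D3(BJ)/def2-SVP, B3LYP-D3(BJ)/def2-TZVP//B3LYP-D3(BJ)/def2-SVP raises the barrier, counted from the separated molecules, by 3.9 kcal/mol; both barriers are in electronic energy in the gas phase. Then, set against B3LYP-D3(BJ)/def2-SVP, M06-2X/6-311+G(d,p)//B3LYP-D3(BJ)/def2-SVP raises the barrier, counted from the separated molecules, by 2.4 kcal/mol; both barriers are in electronic energy in the gas phase.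

Last comes where the step leads. The step has a -4.7 kcal/mol reaction energy at ωB97M-V/def2-TZVP//B3LYP-D3(BJ)/def2-SVP in the gas phase, in electronic energy, between the separate, relaxed molecules of the two sides. The same path shows a 2.7 kcal/mol reaction energy at ωB97M-V/def2-TZVP//B3LYP-D3(BJ)/def2-SVP in the gas phase, in electronic energy, between the minima at the two ends of the path. It also shows an 8.0 kcal/mol reaction energy at B3LYP-D3(BJ)/def2-SVP in the gas phase, in electronic energy, between the minima at the two ends of the path. The blind forecast of -20.0 kcal/mol for the reaction energy in electronic energy between the separate, relaxed molecules of the two sides at ωB97M-V/def2-TZVP//B3LYP-D3(BJ)/def2-SVP in the gas phase proved 15.3 kcal/mol too low.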